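The bonds to be made and broken carry their atom labels in the drawn reaction, `c1ccc([C:8]#[N+:7][S-:6])cc1.COC(OC)[C:2]#[CH:4]>>COC(OC)[c:2]1[c:8](-c2ccccc2)[n:7][s:6][cH:4]1`. As drawn, from left to right, this step is a 1,3-dipolar cycloaddition of a nitrile sulfide to an alkyne. Two bonds form, C8-C2 and S6-C4. No pair of bonded atoms comes apart. The nitrile sulfide is an open chain of three atoms, with a triple bond C8-N7 and a single bond N7-S6; N7 bears a formal positive charge and S6 a formal negative charge. A phenyl group stands on C8. The alkyne has its triple bond between C2 and C4. C4 is the terminal carbon and bears a hydrogen, while C2 bears a dimethoxymethyl group, whose carbon holds two methoxy groups and one hydrogen. As drawn, the new bond C8-C2 joins the phenyl-bearing carbon of the nitrile sulfide to the substituted carbon of the alkyne, and the new bond S6-C4 joins the sulfur to the terminal carbon. The nitrile sulfide brings three ring atoms, C8, N7 and S6, and the alkyne brings two, C2 and C4. They make up the five-membered ring of the product, an isothiazole that has no formal charges. C8-N7 and C2-C4, each drawn triple in its reactant, are bonds of that ring in the product. The phenyl and dimethoxymethyl groups stand on neighbouring ring atoms, C8 and C2. A barrier is counted from the separated molecules; the barriers told here are electronic energies, all at B3LYP-D3(BJ)/def2-SVP; a solvent model enters by single points alone, on the geometries optimised in the gas phase. In the gas phase this step's barrier is 4.4 kcal/mol; in a conductor-like polarizable continuum model of acetonitrile it is 7.2 kcal/mol, a shift of +2.8 kcal/mol with the change of medium. Among the steps counted for the class, 413 in all, eight of ten shifts lie from +1.9 kcal/mol to +3.8 kcal/mol, around a median of +2.5 kcal/mol; this step belongs to those counted and lies within that span. When a further step of the class is taken up, the barrier in the conductor-like model of acetonitrile is estimated as the one in the gas phase plus 2.5 kcal/mol; the margin that goes with the estimate is 1.3 kcal/mol, the span's greatest distance from the median; the margin takes up the spread of the shift: how near a continuum model comes to a real solvent is another matter; with 1.3 kcal/mol of margin on 2.5 kcal/mol, eight cases of ten share the sign of the shift, while its size runs from +1.9 kcal/mol to +3.8 kcal/mol. For the step at hand, 4.4 kcal/mol plus 2.5 kcal/mol gives 6.9 kcal/mol; the barrier computed in the conductor-like model of acetonitrile is 7.2 kcal/mol; the gap, 0.3 kcal/mol, lies inside the margin; had nothing been added, 2.8 kcal/mol would lie between the two.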